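The two reactants are `C[C:2](C)=[CH2:9]` and `O=[CH:7][NH:4]O`, and the product is `C[C:2](C)([CH2:9][CH:7]=O)[NH:4]O`. In the alkene, C2 carries two methyl groups, while C9 is an unsubstituted methylene end. In the other partner, C7 is a formyl carbon bearing a carbonyl oxygen and one hydrogen, and it is joined directly to N4, which carries a hydroxyl group and one hydrogen. Read off the drawings, the alkene is inserted between C7 and N4. The bond C9-C7 forms, the bond C2-N4 forms, the bond N4-C7 breaks, and C2-C9 drops to a single bond. The four reacting atoms C2, C9, C7 and N4 make up a ring of four atoms at the transition state.

A forecaster who saw only these structures reasoned as follows. The forecaster judged a four-centre insertion of this type to be thermally forbidden, so a very large barrier was expected. The forecaster argued that the two methyl groups would make C9 the nucleophilic end of the alkene and would let C2 carry positive charge. The forecaster thought of C7 as the electrophilic site, so attack of C9 on C7 was expected to be the opening motion. The nitrogen would then be displaced from C7 and swing over to C2, so the making of the carbon-carbon bond should run ahead of the cleavage of the amide bond. The forecaster pictured the new carbon-carbon bond as substantially made at the saddle point with the nitrogen still partly attached, and the transition state was therefore expected near the middle of the path. The forecaster inferred from this uneven motion that a charge-separated region would follow the saddle point, so that the bonds would change in two stages through one transition state.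

Two conventions are needed for what comes next. On the energies, the level is B3LYP-D3(BJ)/def2-SVP in the gas phase and the energies are given in electronic energy, unless something else is named; a barrier is counted from the complex of the two partners. On the bonds, bond orders are Wiberg bond orders in the IAO basis.

The path is followed from the reactant end, with attention to the two contacts across the ring and to the amide bond. According to the calculation, at 2% of the stretch of the path in which the bonds change the electronic energy at B3LYP-D3(BJ)/def2-SVP in the gas phase is 20.7 kcal/mol above the complex of the two partners, with C9-C7 at 2.46 Å (bond order 0.06), C2-N4 at 2.62 Å (0.01), N4-C7 at 1.41 Å (1.09). The next thing to ask is how high the top of the profile lies. The calculation gives a barrier of 44.8 kcal/mol in electronic energy above the complex of the two partners at B3LYP-D3(BJ)/def2-SVP in the gas phase. A second level, applied to the same geometries, gives a barrier of 46.2 kcal/mol in electronic energy above the complex of the two partners at ωB97M-V/def2-TZVP//B3LYP-D3(BJ)/def2-SVP in the gas phase. On the height, the blind forecast of 47.0 kcal/mol for the barrier in electronic energy above the complex of the two partners at B3LYP-D3(BJ)/def2-SVP in the gas phase came out 2.2 kcal/mol too high.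

Where along the bond changes does this top come? The calculation finds that the transition state comes at 36% of the stretch of the path in which the bonds change. On the position of the saddle point, the blind forecast that the transition state would be central does not hold: judged by how far the bond changes have come, the transition state is early.

Which of the bonds at C7 moves first? On the sequence, the forecast that C9-C7 would change before N4-C7 along the path holds: along the path C9-C7 changes before N4-C7. The second new bond can be placed against the carbon-carbon bond as well: along the path C9-C7 changes before C2-N4. On the shape of the path, the blind forecast that the path would run in two stages does not hold: along the path the bonds change in one stage.

What remains is the product end, where the same three distances are to be looked at again. There the calculation shows that at 99% of the stretch of the path in which the bonds change the electronic energy at B3LYP-D3(BJ)/def2-SVP in the gas phase is 0.3 kcal/mol above the complex of the two partners, with C9-C7 at 1.53 Å (bond order 0.97), C2-N4 at 1.49 Å (0.95), N4-C7 at 2.23 Å (0.16).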